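I start with what is drawn. The first pair of partners is `C[C:4](C)=[C:6]([CH3:3])N` and `[CH2:7]=[C:2](C)C`, the second `C[C:4](C)=[C:6]([CH3:3])O` and `C=C(C)C`. The amino member carries an amino group on C6, the hydroxy member a hydroxy group there. Nothing else differs. C6 neither gains nor gives up a bond to a new atom. It sits next to C4 and next to C3, two atoms that do.

Now the bonds. C4-C2 forms. C7-H3 forms. C3-H3 breaks. The reacting atoms form a ring of six atoms at the transition state. C4 bears two methyl groups, and C2 bears two as well.

What would I expect from the drawing alone? The forecaster reasoned that the second alkene offers no electronic help, so any help should come from the partner that carries the varied group. It reasoned that a lone pair on C6 would push nucleophilic character onto C4. The forecaster judged the amino group to be the stronger pi donor. It therefore expected the amino member to have the lower barrier, by the margin it thought typical of exchanging an enol for an enamine.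

I need a convention for energies: unless something else is named, an energy here is an electronic energy at ωB97M-V/def2-TZVP on geometries from B3LYP-D3(BJ)/def2-SVP in the gas phase, and a barrier is counted from the complex of the two partners. On which member lies below: the blind forecast that the amino member would have the lower barrier does not hold: the barrier in electronic energy above the complex of the two partners at ωB97M-V/def2-TZVP//B3LYP-D3(BJ)/def2-SVP in the gas phase for the amino member, 45.5 kcal/mol, is higher than that for the hydroxy member, 44.1 kcal/mol. As for the size of the gap, the blind forecast of 3.0 kcal/mol for the gap by which the amino member would lie below the other, both barriers taken in electronic energy above the complex of the two partners at ωB97M-V/def2-TZVP//B3LYP-D3(BJ)/def2-SVP in the gas phase, came out 4.4 kcal/mol too large. From one member to the other, the barrier in electronic energy above the complex of the two partners at ωB97M-V/def2-TZVP//B3LYP-D3(BJ)/def2-SVP in the gas phase of the hydroxy member lies 1.4 kcal/mol below that of the amino member.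

Next I look at each transition state. One note on terms: the charges are IAO charges and the bond orders are of Wiberg's kind, in the IAO basis, at B3LYP-D3(BJ)/def2-SVP. The varied group stands beside C4. I ask about C4-C2 at once. In the optimised structures, C4-C2 at the transition state of the hydroxy member, 2.47 Å, is longer than that bond at the transition state of the amino member, 2.38 Å.

Then the hydrogen. The amino member shows a C7-H3 distance of 1.37 Å at the transition state of the amino member and a C3-H3 distance of 1.43 Å. There C3-H3 and C7-H3 are about equally far along at the transition state of the amino member. The hydroxy member shows a C7-H3 distance of 1.34 Å at the transition state of the hydroxy member and a C3-H3 distance of 1.46 Å. Again C3-H3 and C7-H3 are about equally far along at the transition state of the hydroxy member. For this member I can also set the carbon-carbon bond against the hydrogen transfer: at the transition state of the hydroxy member, C7-H3 is further along than C4-C2.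

Where along the path do the saddle points sit? By the calculation, the transition state is central in both members. On the charges, the two members are about the same in the charge on H3, the charge on C3, the charge on C4, the charge on C2 and the charge on C7, all at the transition state. At the far end of the step, the reaction energy in electronic energy between the minima at the two ends of the path at ωB97M-V/def2-TZVP//B3LYP-D3(BJ)/def2-SVP in the gas phase for the amino member, -12.8 kcal/mol, is higher than that for the hydroxy member, -15.3 kcal/mol.

And the C4-C2 distance, how does it go with the barrier here?

In this pair the lower barrier in electronic energy above the complex of the two partners at ωB97M-V/def2-TZVP//B3LYP-D3(BJ)/def2-SVP in the gas phase goes with the longer C4-C2 distance at the transition state.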